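`C[C:2]#[N+:4][CH2-:7].FC(F)[C:9](C1CC1)=[O:5]>>C[C:2]1=[N:4][CH2:7][O:5][C@:9]1(C(F)F)C1CC1`

`CC[C:2]#[N+:4][CH2-:7].FC(F)[C:9](C1CC1)=[O:5]>>CC[C:2]1=[N:4][CH2:7][O:5][C@@:9]1(C(F)F)C1CC1`

The two reactions shown share their class: either one, taken from left to right as drawn, is a 1,3-dipolar cycloaddition of a nitrile ylide to a carbonyl group.

The methyl member carries a methyl group on C2 where the ethyl member carries an ethyl group. On the left-hand side of each stand two molecules. One is the nitrile ylide, a chain of C2, N4 and C7 with a triple bond from C2 to N4, a positive charge on N4 and a negative charge on the methylene end C7. The other is a ketone, the same in both members, whose carbonyl carbon C9 bears a difluoromethyl group and a cyclopropyl ring, with O5 as its carbonyl oxygen. On the right-hand side of each stands one molecule, a neutral five-membered ring of C2, N4, C7, O5 and C9. The bond changes are the same in both members. C2-C9 is a new bond, and C7-O5 is a new bond. C9-O5 drops to a single bond. The triple bond of the left-hand side is a double bond in the ring, and the two formal charges are gone. The changed group stands directly on C2, an atom that takes part in a new bond: on the left at the end of the triple bond, on the right on the ring carbon doubly bonded to N4 and singly bonded to C9.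

The level B3LYP-D3(BJ)/def2-SVP and electronic energy are common to the four reaction energies; in the solvent model no structure is relaxed again: reactants and products stand as optimised in the gas phase; either member's reaction energy is a difference between the separate, relaxed molecules of the two sides: right-hand side less left-hand side; lower means more negative or less positive, and a lower member is named only where the two differ by more than 1.0 kcal/mol.

The reaction energies in the gas phase are -58.6 kcal/mol (the methyl member) and -57.7 kcal/mol (the ethyl member), 0.9 kcal/mol from each other: no lower member is named.

The methyl member has a reaction energy of -56.7 kcal/mol in a conductor-like polarizable continuum model of acetonitrile, the ethyl member one of -55.6 kcal/mol; the difference comes to 1.1 kcal/mol, and the lower value belongs to the methyl member.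

Run the ethyl member's reaction forwards and the methyl member's backwards, on paper: the energy of that exchange is the ethyl member's reaction energy less the methyl member's.

The shifts from the gas phase to the conductor-like model of acetonitrile are +1.9 kcal/mol (the methyl member) and +2.1 kcal/mol (the ethyl member): the difference goes from +0.9 kcal/mol to +1.1 kcal/mol, a change of 0.2 kcal/mol.

For this class the count runs over 35 pairs, which draw on 33 reactions: 0.3 kcal/mol is the median size of a difference's change, 2.2 kcal/mol that of a reaction energy's shift; in eight pairs out of ten the change is 0.6 kcal/mol or less; 25 pairs can be ranked in the gas phase, and in the conductor-like model of acetonitrile the ranking is unchanged in 23, reversed in none and lost, as too close, in 2; the pairs counted for the class include this pair.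

For one more pair from the class, carry the difference in the gas phase over unchanged; eight times out of ten the difference in the conductor-like model of acetonitrile lies within 0.6 kcal/mol of that; in 23 of the 25 ranked pairs the lower member stays the same; for a single reaction energy the median shift is 2.2 kcal/mol: at least twice a difference's 0.3 kcal/mol; whether the continuum model is right in itself, these counts do not say.

Held against that rule, this pair's difference changes by 0.2 kcal/mol, within the rule's 0.6 kcal/mol; the call is too close in the gas phase; in the conductor-like model of acetonitrile the lower reaction energy belongs to the methyl member.

How often such an estimate holds was counted on some computed cases of the class; for further cases it may hold less often.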